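What could the forecaster see, and what could it not see? It had the structures, the bonds that change, the level, the medium and the question, and it had no number of the calculation. The step as drawn is `CC[C:6]#[N+:5][CH2-:8].C[C:4](C=O)=[CH2:1]>>CC[C:6]1=[N:5][CH2:8][C@@:4](C)(C=O)[CH2:1]1`. As drawn, from left to right, this step is a 1,3-dipolar cycloaddition of a nitrile ylide to an alkene. Partner A is `[CH2-:8][N+:5]#[C:6]CC`, which bears N5, C6 and C8, and partner B is `[CH2:1]=[C:4](C)C=O`, which bears C1 and C4.

Start with what the drawing settles. C6 is the carbon of partner A that bears the ethyl group, C8 is its methylene end, and N5 stands between them with the formal plus charge, while C8 has the formal minus charge. C1 is the methylene end of the alkene of partner B, and C4 carries a methyl group and the aldehyde group. The two bonds that form are C6-C1 and C8-C4. The product as drawn holds a five-membered ring with a carbon-nitrogen double bond.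

The drawing leaves three things open: the lengths of the two forming bonds at the saddle point, the height of the barrier, and the place of the saddle point along the path. The forecaster expected the highest occupied orbital of partner A to interact with the empty orbital of partner B. It reasoned that the conjugated aldehyde pulls density toward itself, so that this empty orbital should be largest at C1. The bond to C1 should therefore lead. The forecaster reasoned that C4 bears two groups, so C8 should bond to it reluctantly. It expected a clear difference between the two distances, with C6-C1 the closer contact. The forecaster expected the s-trans form of partner B to add no penalty to the barrier above the separated molecules. The forecaster reasoned that little of the two new bonds would be built at the saddle point, and it expected the release of energy on forming them to push the saddle toward the reactants. It concluded that the transition state would be early.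

How far apart do the reacting atoms stand at the saddle point? At the methylene end of the alkene, the optimised structure has C6-C1 at 2.36 Å at the transition state. The forecast of 2.22 Å for C6-C1 turned out 0.14 Å too short, which counts as a hit. The other contact needs its own answer, and the same structure shows C8-C4 at 2.76 Å. The forecast of 2.80 Å for C8-C4 turned out 0.04 Å too long, which counts as a hit. What lengths do these contacts reach once the ring has closed? The ring has C6-C1 at 1.52 Å at the product end of the path and C8-C4 at 1.57 Å.

Is this structure a saddle point, and what moves in it? It carries a single imaginary frequency of 187i cm-1. Within that motion, C6-C1 makes up 57% of the stretching of the two forming bonds in the imaginary mode, and C8-C4 makes up 43% of the stretching of the two forming bonds in the imaginary mode.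

How high does the saddle point stand? That question needs a convention. What follows is electronic energy at B3LYP-D3(BJ)/def2-TZVP on geometries from B3LYP-D3(BJ)/def2-SVP in the gas phase, with each barrier counted from the separated molecules, wherever nothing else is named. The calculation gives a barrier of 3.1 kcal/mol above the complex of the two partners, in electronic energy at B3LYP-D3(BJ)/def2-TZVP//B3LYP-D3(BJ)/def2-SVP in the gas phase. From the other starting point, the figure is a barrier of -1.4 kcal/mol above the separated molecules, in electronic energy at B3LYP-D3(BJ)/def2-TZVP//B3LYP-D3(BJ)/def2-SVP in the gas phase. The blind forecast of 7.0 kcal/mol for the barrier in electronic energy above the separated molecules at B3LYP-D3(BJ)/def2-TZVP//B3LYP-D3(BJ)/def2-SVP in the gas phase turned out 8.4 kcal/mol too high. Counted from the separated molecules this barrier is negative: the two first bind to a complex 4.5 kcal/mol below them, and the saddle point still lies below where they started.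

What does each partner pay to take on its shape at the saddle point? The electronic distortion energy of partner A at B3LYP-D3(BJ)/def2-SVP in the gas phase, 6.2 kcal/mol, is larger than that of partner B, 3.4 kcal/mol. Set against that cost stands an electronic interaction energy of -12.8 kcal/mol between the two distorted partners at the transition state at B3LYP-D3(BJ)/def2-SVP in the gas phase. And the step as a whole? It carries a reaction energy that comes to -62.6 kcal/mol between the separate, relaxed molecules of the two sides, in electronic energy at B3LYP-D3(BJ)/def2-TZVP//B3LYP-D3(BJ)/def2-SVP in the gas phase.

That leaves the place of the saddle point along the path, and for it the electrons have to be counted. The bond orders are of Wiberg's kind, in the IAO basis and the charges are IAO charges, at B3LYP-D3(BJ)/def2-SVP. How much charge has crossed between the partners? Partner A has given up 0.20 e of charge at the transition state, and partner B has taken up 0.20 e of charge at the transition state. Where does it show on the atoms? C6 carries -0.04 e on C6 at the reactant end of the path and then 0.06 e on C6 at the transition state. C1 carries -0.24 e on C1 at the reactant end of the path and then -0.26 e on C1 at the transition state.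

How much of each new bond exists at this point? The structure has a bond order of 0.25 for C6-C1 and a bond order of 0.12 for C8-C4. Among the bonds already present, it has a bond order of 1.61 for C1-C4 and a bond order of 1.51 for C8-N5. The pair of forming bonds comes with a synchronicity of 0.68 at the transition state. As fractions of the whole change, C6-C1 stands at 22% of its change in bond order at the transition state, and C8-C4 stands at 11% of its change in bond order. The two forming bonds have made 17% of their change in bond order on average. Where on the path does that put the saddle point? The blind forecast that the transition state would be early holds: the transition state is early. With the geometries unchanged, a better level, ωB97M-V/def2-TZVP, gives this step a reaction energy of -75.1 kcal/mol.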